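Of the two carbon-carbon bonds that close this ring, does one carry the transition state, or do both share it?

The step under discussion is `O=[C:9]=[C:7](Cl)Cl.CCC(=O)C(C)(C)[C:1]#[CH:8]>>CCC(=O)C(C)(C)[C:1]1=[CH:8][C:7](Cl)(Cl)[C:9]1=O`. As drawn, from left to right, this step is a [2+2] cycloaddition of a ketene with an alkyne to a cyclobutenone. Partner A is `O=[C:9]=[C:7](Cl)Cl`, which bears C7 and C9, and partner B is `[CH:8]#[C:1]C(C)(C)C(=O)CC`, which bears C1 and C8.

The structures settle the bookkeeping. In partner A, C9 is the carbonyl carbon, and C7, doubly bonded to it, bears two chlorine atoms. In partner B, C8 is the terminal alkyne carbon with its hydrogen, while C1 is attached to a quaternary carbon that carries two methyl groups and the ketone group. Two bonds form, C7-C8 and C9-C1. C7-C9 drops to a single bond, and C1-C8, a triple bond as drawn, becomes the double bond of the ring. The product as drawn holds a four-membered ring, with the ketone group outside it. Each partner thus brings two different ends to the encounter. Which of the two new bonds carries the transition state, which partner gives up electrons, and what does it cost to bend each partner into shape?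

In the calculation, the optimised saddle point has a single imaginary frequency of 155i cm-1 and lengths of 2.77 Å for C7-C8 and 1.73 Å for C9-C1 at the transition state. The closed ring has a C7-C8 distance of 1.51 Å at the product end of the path and a C9-C1 distance of 1.50 Å.

Bond orders are Wiberg bond orders in the IAO basis and charges are IAO charges, at B3LYP-D3(BJ)/def2-SVP. How far has each new bond come? The saddle point carries a bond order of 0.14 for C7-C8 at the transition state and a bond order of 0.54 for C9-C1. Put as progress, C7-C8 has made 14% of its change in bond order, and C9-C1 has made 54% of its change in bond order. At the transition state, C9-C1 is further along than C7-C8. And the motion that crosses the saddle point? C9-C1 makes up 100% of the stretching of the two forming bonds in the imaginary mode. The other two bonds stand at a bond order of 1.41 for C7-C9 at the transition state and a bond order of 2.28 for C1-C8.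

Where does this structure lie between the two ends of the path? This is an early transition state, and the two forming bonds have made 34% of their change in bond order on average at the transition state.

Which way do electrons move between the molecules? Partner B has given up 0.27 e of charge at the transition state, and partner A has taken up 0.27 e of charge at the transition state.

The energies come next. What follows is electronic energy with zero-point energy at ωB97M-V/def2-TZVP on geometries from B3LYP-D3(BJ)/def2-SVP in the gas phase, with each barrier counted from the complex of the two partners, wherever nothing else is named. Bending the two molecules into their saddle-point shapes is the first cost to examine. The electronic distortion energy of partner A at B3LYP-D3(BJ)/def2-SVP in the gas phase, 28.3 kcal/mol, is larger than that of partner B, 7.1 kcal/mol. Against this stands an electronic interaction energy of -25.8 kcal/mol between the two distorted partners at the transition state at B3LYP-D3(BJ)/def2-SVP in the gas phase. The 28.3 kcal/mol of electronic energy to distort partner A, the 7.1 kcal/mol of electronic energy to distort partner B and the electronic interaction energy of -25.8 kcal/mol between them add up to the barrier of 9.6 kcal/mol in electronic energy above the separated molecules at B3LYP-D3(BJ)/def2-SVP in the gas phase.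

How high is the climb from the complex itself? The calculation gives a 21.9 kcal/mol barrier above the complex of the two partners, in electronic energy with zero-point energy at ωB97M-V/def2-TZVP//B3LYP-D3(BJ)/def2-SVP in the gas phase.

Where does the step end? The path closes with a -48.3 kcal/mol reaction energy between the minima at the two ends of the path, in electronic energy with zero-point energy at ωB97M-V/def2-TZVP//B3LYP-D3(BJ)/def2-SVP in the gas phase.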